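The hydrogen member: `C[C:3]1(C)[CH:9]=[CH:8][CH:1]=[CH:7][S:4]1>>C[C:3](C)=[CH:9]/[CH:8]=[CH:1]\[CH:7]=[S:4]`. The methoxycarbonyl member: `COC(=O)[C:9]1=[CH:8][CH:1]=[CH:7][S:4][C:3]1(C)C>>COC(=O)[C:9](/[CH:8]=[CH:1]\[CH:7]=[S:4])=[C:3](C)C`. Read from left to right, both reactions drawn here are of one class: each is a six-electron ring opening of a 2H-thiopyran, in which the bond from sulfur to the saturated ring carbon breaks, to an open-chain thiocarbonyl compound with a cis middle double bond.

Both reactions share one ring skeleton and one set of bond changes. Each reactant is a six-membered ring of five carbon atoms and one sulfur atom. C3 is the saturated ring carbon: it carries two methyl groups and is bonded to S4 and C9. From C9 the ring runs through C8, C1 and C7 back to S4, with double bonds at C9-C8 and C1-C7. The one bond that breaks is S4-C3, and no bond forms between atoms that were unbonded. C3-C9 rises to a double bond, C8-C1 rises to a double bond and S4-C7 rises to a double bond, while C9-C8 drops to a single bond and C1-C7 drops to a single bond. The two members differ at C9 alone. In the hydrogen member C9 carries a hydrogen atom; in the methoxycarbonyl member it carries a methoxycarbonyl group, attached through its carbonyl carbon. C9 is next to C3, an end of the breaking bond, and is itself an end of C3-C9 and C9-C8. Each product is an open chain with S4 doubly bonded to C7 at one end and C3, still with its two methyl groups, doubly bonded to C9 at the other.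

A barrier means, for both members, the height above the reactant at its lowest located minimum; electronic energy and the gas phase hold for every barrier here; two barriers that lie 1.0 kcal/mol or less apart count as too close to call; no structure is optimised anew for either level: the geometries are those of B3LYP-D3(BJ)/def2-SVP. At M06-2X/def2-TZVP the barrier is 29.6 kcal/mol for the hydrogen member and 28.9 kcal/mol for the methoxycarbonyl member: 0.7 kcal/mol apart, and so too close to call. The barriers at ωB97M-V/def2-TZVP are 30.9 kcal/mol for the hydrogen member and 29.8 kcal/mol for the methoxycarbonyl member; the methoxycarbonyl member's is the lower by 1.1 kcal/mol. From M06-2X/def2-TZVP to ωB97M-V/def2-TZVP the hydrogen member's barrier moves by +1.3 kcal/mol and the methoxycarbonyl member's by +0.9 kcal/mol; the gap, the methoxycarbonyl member's barrier less the hydrogen member's, goes from -0.7 kcal/mol to -1.1 kcal/mol: a move of 0.4 kcal/mol. For the 263 pairs counted in this class, which 242 reactions make up, a single barrier moves by a median of 1.2 kcal/mol, the gap of a pair by a median of 0.2 kcal/mol, signs left aside; eight of ten gaps keep within 0.4 kcal/mol; of the 154 pairs whose gap is called at M06-2X/def2-TZVP, the order is kept at ωB97M-V/def2-TZVP by 148, turned round by none and too close to call for 6; the count holds this pair too. When a further pair of the class is taken up, carry the gap over from M06-2X/def2-TZVP to ωB97M-V/def2-TZVP unchanged and allow 0.4 kcal/mol, which covers eight cases of ten; the barriers themselves move at least twice as far: 1.2 kcal/mol in the median against 0.2 kcal/mol; what is counted is how the change of level carries through a pair, not the error of either level. For this pair the gap's move is 0.4 kcal/mol: within the 0.4 kcal/mol of eight in ten; too close to call at M06-2X/def2-TZVP, the pair's order is called at ωB97M-V/def2-TZVP: the methoxycarbonyl member has the lower barrier.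

How often such an estimate holds was counted on some computed cases of the class; for further cases it may hold less often.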